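`CC(C)(C)[C@H:2]1[CH:5]=[CH:7][CH2:4][O:9][C:6]1=O>>CC(C)(C)/[CH:2]=[CH:5]\[CH:7]=[CH2:4].O=[C:6]=[O:9]`

`O=[C:6]1[O:9][CH2:4][CH:7]=[CH:5][C@H:2]1C(F)F>>O=[C:6]=[O:9].FC(F)/[CH:2]=[CH:5]\[CH:7]=[CH2:4]`

Read from left to right, both reactions drawn here are of one class: each is a retro-hetero-Diels-Alder loss of carbon dioxide from a 3,6-dihydro-2-pyranone to a diene.

The tert-butyl member and the difluoromethyl member share one skeleton: a six-membered cyclic ester whose ring runs C2, C5, C7, C4, O9, C6. C6 is the ester carbonyl carbon, O9 the ring oxygen and C4 a methylene, and C5 and C7 are joined by the ring's one carbon-carbon double bond. The bond changes are common to both. C2-C6 breaks and C4-O9 breaks, which opens the ring at two places and takes C6 out of it with both its oxygens. No new bond forms between atoms that were apart. C2-C5 rises to a double bond, C7-C4 rises to a double bond, and C5-C7 drops to a single bond. O9-C6 rises to a double bond as well. The one change between the members is the group on C2: a tert-butyl group in the tert-butyl member, a difluoromethyl group in the difluoromethyl member. That group sits directly on a reacting atom, as C2 is one end of the breaking C2-C6 bond. Each member gives carbon dioxide, made of C6, O9 and the carbonyl oxygen, and an open-chain diene running C2, C5, C7, C4, with the group at its C2 end.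

Gaps of 1.0 kcal/mol or less are left uncalled; the energies at both levels rest on the geometries optimised at B3LYP-D3(BJ)/def2-SVP; for either member a barrier is the height above the reactant at its lowest located minimum; every barrier below is an electronic energy in the gas phase.

The tert-butyl member's barrier stands at 50.8 kcal/mol and the difluoromethyl member's at 49.0 kcal/mol at B3LYP/def2-SVP, a gap of 1.8 kcal/mol with the difluoromethyl member as the lower.

At B3LYP-D3(BJ)/def2-SVP one finds a barrier of 49.9 kcal/mol for the tert-butyl member and of 47.8 kcal/mol for the difluoromethyl member: the two lie 2.1 kcal/mol apart, and the difluoromethyl member has the lower barrier.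

Going from B3LYP/def2-SVP to B3LYP-D3(BJ)/def2-SVP, the barrier of the tert-butyl member moves by -0.9 kcal/mol, that of the difluoromethyl member by -1.2 kcal/mol: the gap (the difluoromethyl member's barrier less the tert-butyl member's) goes from -1.8 kcal/mol to -2.1 kcal/mol and so moves by 0.3 kcal/mol.

Taking the counted pairs of the class together, 387 pairs of 306 reactions, the median size of a barrier's move is 0.9 kcal/mol, that of a gap's move 0.4 kcal/mol; 1.0 kcal/mol or less is the move of eight gaps in ten; the order that is called at B3LYP/def2-SVP, in 253 pairs, stands at B3LYP-D3(BJ)/def2-SVP in 236, is turned round in none and is too close to call in 17; this pair is among those counted.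

With a further pair of the class in view, the gap at B3LYP/def2-SVP carries over to B3LYP-D3(BJ)/def2-SVP as it is, within 1.0 kcal/mol in eight cases of ten; a single barrier is another matter: its median move, 0.9 kcal/mol, is at least twice the gap's, 0.4 kcal/mol; what is counted is what the change of level does to a pair's gap, not the error of either level.

Here the gap moves by 0.3 kcal/mol, which is within the allowance of 1.0 kcal/mol; the order of the two holds, with the difluoromethyl member the lower at B3LYP/def2-SVP as at B3LYP-D3(BJ)/def2-SVP.

How often such an estimate holds was counted on some computed cases of the class; for further cases it may hold less often.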